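`N#Cc1cccc([CH2:4][OH:8])c1.C[C:7](CF)=[O:3]`

Exam question: how high is the barrier of the step below at each of three levels of theory, and what separates its two sides?

On the left, the alcohol carbon C4 carries H4, a second hydrogen, the hydroxyl oxygen O8 with its H8, and a benzene ring with a cyano group in the meta position. The partner is a ketone: its carbonyl carbon C7 carries a methyl group and a fluoromethyl group and is double-bonded to O3. The reaction as drawn is `N#Cc1cccc([CH2:4][OH:8])c1.C[C:7](CF)=[O:3]>>N#Cc1cccc([CH:4]=[O:8])c1.C[C@H:7](CF)[OH:3]`.

The step drawn here, read from left to right, is an uncatalysed transfer of two hydrogens from an alcohol to a carbonyl group.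

Reading the drawing atom by atom, H4 moves from C4 to C7, and H8 moves from O8 to O3. The bonds H4-C7 and H8-O3 form; the bonds H4-C4 and O8-H8 break. Between the heavy atoms, C4-O8 rises to a double bond, and C7-O3 drops to a single bond. In the drawn product, C7 bears four different groups: hydrogen, hydroxyl, methyl and fluoromethyl.

The drawing gives no energies, and two questions stay open. How high is the saddle point of this step, and how far does that height differ from level to level? The saddle point and the minima on both sides were optimised at B3LYP-D3(BJ)/def2-SVP. The two other levels, M06-2X/def2-TZVP and ωB97X-D/6-311+G(d,p), are single points on those geometries.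

What follows is electronic energy at B3LYP-D3(BJ)/def2-SVP in the gas phase, with each barrier counted from the separated molecules, wherever nothing else is named.

The shifts come ahead of the barriers, one level at a time. Going from B3LYP-D3(BJ)/def2-SVP to M06-2X/def2-TZVP//B3LYP-D3(BJ)/def2-SVP, in electronic energy in the gas phase, raises the barrier, counted from the separated molecules, by 8.9 kcal/mol. For the second of the single-point levels, going from B3LYP-D3(BJ)/def2-SVP to ωB97X-D/6-311+G(d,p)//B3LYP-D3(BJ)/def2-SVP, in electronic energy in the gas phase, raises the barrier, counted from the separated molecules, by 8.8 kcal/mol.

What, then, are the heights themselves? With the saddle point and the minima on both sides kept as optimised at B3LYP-D3(BJ)/def2-SVP, the barrier in electronic energy above the separated molecules in the gas phase comes to 17.2 kcal/mol at B3LYP-D3(BJ)/def2-SVP, 26.1 kcal/mol at M06-2X/def2-TZVP and 26.0 kcal/mol at ωB97X-D/6-311+G(d,p).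

There remains the energy between the two sides of the reaction. For this step as a whole, the calculation gives a -2.3 kcal/mol reaction energy between the separate, relaxed molecules of the two sides, in electronic energy at B3LYP-D3(BJ)/def2-SVP in the gas phase. The first of the single-point levels yields a -1.5 kcal/mol reaction energy between the separate, relaxed molecules of the two sides, in electronic energy at M06-2X/def2-TZVP//B3LYP-D3(BJ)/def2-SVP in the gas phase. The second yields a -1.3 kcal/mol reaction energy between the separate, relaxed molecules of the two sides, in electronic energy at ωB97X-D/6-311+G(d,p)//B3LYP-D3(BJ)/def2-SVP in the gas phase.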